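`CC(=O)c1ccc([C:5]2=[C:9](Cl)[C:8](=[O:1])[C:10](=[O:7])[O:2]2)cc1>>CC(=O)c1ccc([C:5]([C:9](Cl)=[C:8]=[O:1])=[O:2])cc1.[C-:10]#[O+:7]`

`CC[C:5]1=[C:9](Cl)[C:8](=[O:1])[C:10](=[O:7])[O:2]1>>CC[C:5]([C:9](Cl)=[C:8]=[O:1])=[O:2].[C-:10]#[O+:7]`

The two reactions shown share their class: either one, taken from left to right as drawn, is a loss of carbon monoxide from a furan-2,3-dione to an alpha-oxoketene.

The single change between the two structures is the group on C5: a 4-acetylphenyl group in the 4-acetylphenyl member, an ethyl group in the ethyl member. The left-hand side of each reaction holds one molecule, a five-membered ring of O2, C5, C9, C8 and C10, with a double bond between C5 and C9 and a carbonyl oxygen on each of C8 and C10. The right-hand side holds two molecules, an open-chain alpha-oxoketene and carbon monoxide. In both members, O2-C10 breaks and C10-C8 breaks, and the ring is gone. C10 and O7 form the carbon monoxide, where C10-O7 rises to a triple bond, with a formal minus charge on C10 and a formal plus charge on O7. In the alpha-oxoketene, O2-C5 rises to a double bond, which makes C5 a ketone carbon. C9-C5 drops to a single bond. C8-C9 rises to a double bond, which makes C8 the middle carbon of the ketene. The changed group stands directly on C5, an atom whose bonds change, on both sides: on a ring carbon at the left, on the ketone carbon at the right. In the 4-acetylphenyl member a benzene ring carbon is bonded to C5, and the acetyl group stands further off, para on that benzene ring. In the ethyl member a methylene carbon is bonded to C5.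

At neither level is a structure relaxed again: reactants and products stand as optimised at B3LYP-D3(BJ)/def2-SVP; a difference of 1.0 kcal/mol or less is too close to call; above that, the lower reaction energy is the more negative or less positive one; right-hand side less left-hand side, taken between the separate, relaxed molecules of the two sides: that is either member's reaction energy; the four reaction energies are electronic energies, computed for the gas phase.

At M06-2X/def2-TZVP the 4-acetylphenyl member shows a reaction energy of 21.5 kcal/mol, the ethyl member one of 18.8 kcal/mol; the ethyl member's reaction energy is the lower of the two, by 2.7 kcal/mol.

At ωB97M-V/def2-TZVP, 20.1 kcal/mol is computed as the reaction energy of the 4-acetylphenyl member, 18.3 kcal/mol as that of the ethyl member; the two differ by 1.8 kcal/mol, with the ethyl member the lower.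

The difference, the ethyl member's reaction energy less the 4-acetylphenyl member's, is what a formal exchange would cost or give: the ethyl member's reaction forwards together with the 4-acetylphenyl member's backwards.

The 4-acetylphenyl member's reaction energy shifts by -1.4 kcal/mol between M06-2X/def2-TZVP and ωB97M-V/def2-TZVP; the ethyl member's shifts by -0.5 kcal/mol; that takes the difference from -2.7 kcal/mol to -1.8 kcal/mol: a change of 0.9 kcal/mol.

For 345 pairs from 238 reactions of the class, the median sizes are 0.6 kcal/mol for the shift of a reaction energy and 0.2 kcal/mol for the change of a difference; in eight pairs out of ten the change stays at 0.7 kcal/mol or less; of 197 pairs with a lower member at M06-2X/def2-TZVP, that member is still the lower at ωB97M-V/def2-TZVP in 184, the other one in none, and the call is too close in 13; that count includes this pair.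

Looking ahead to the next pair of this class, estimate the difference at ωB97M-V/def2-TZVP by the one at M06-2X/def2-TZVP; eight times out of ten the two lie within 0.7 kcal/mol; the ranking is kept in 184 of 197 ranked pairs; for a single reaction energy the median shift is 0.6 kcal/mol, two times the difference's 0.2 kcal/mol or more; the accuracy of either level is not what these counts test.

In this pair the difference changes by 0.9 kcal/mol, outside the rule's 0.7 kcal/mol; the ethyl member stays the lower member, at M06-2X/def2-TZVP and at ωB97M-V/def2-TZVP.

How often such an estimate holds was counted on some computed cases of the class; for further cases it may hold less often.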